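What number is "the barrier" of the step below, given that one saddle point can be quoted from more than one zero and at more than one level?

The ring of atoms in which the bonds change can be read off the drawn reaction, `C/[CH:2]=[CH:8]/[CH:3]=[CH:5]/C.CC(=O)OC[CH:9]=[O:6]>>CC(=O)OC[C@H:9]1[C@H:2](C)[CH:8]=[CH:3][C@H:5](C)[O:6]1`. Its six atoms are C2, C8, C3 and C5 of `C/[CH:2]=[CH:8]/[CH:3]=[CH:5]/C`, with C9 and O6 of `CC(=O)OC[CH:9]=[O:6]`. The new bond C2-C9 forms at one end, and the new bond C5-O6 forms at the other. C9-O6 drops to a single bond. C2-C8 drops to a single bond, C3-C5 drops to a single bond, and C8-C3 rises to a double bond. The product `CC(=O)OC[C@@H:9]1[O:6][C@@H:5](C)[CH:3]=[CH:8][C@H:2]1C` has a six-membered ring of five carbons and one oxygen, with methyl groups on C2 and C5 and the acetoxymethyl group on C9. The transition state is exo, with acetoxymethyl as the reference group. The step drawn here, read from left to right, is a hetero-Diels-Alder reaction of a diene with a heterodienophile.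

Three questions are open. How high is the saddle point, and counted from where? What do other levels give on the same structures? Where does the step end?

First the convention: what follows is electronic energy at ωB97M-V/def2-TZVP on geometries from B3LYP-D3(BJ)/def2-SVP in the gas phase, with each barrier counted from the separated molecules, wherever nothing else is named. The saddle point then carries a 24.1 kcal/mol barrier in electronic energy above the separated molecules at ωB97M-V/def2-TZVP//B3LYP-D3(BJ)/def2-SVP in the gas phase. The two partners offer a second starting point, the complex that they form. Taken from that complex, the same saddle point carries a 26.9 kcal/mol barrier in electronic energy above the complex of the two partners at ωB97M-V/def2-TZVP//B3LYP-D3(BJ)/def2-SVP in the gas phase. How far apart do the two starting points lie at the level of the geometries? In the calculation, counted from the complex of the two partners the barrier in electronic energy at B3LYP-D3(BJ)/def2-SVP in the gas phase is 4.7 kcal/mol higher than counted from the separated molecules. Keep basis-set superposition in mind: with a double-zeta basis, partners that sit close use each other's basis functions, so the complex and the saddle point both come out a few kcal/mol too low relative to the separated molecules.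

The next matter is the level of theory, with the structures left untouched. Side by side, keeping the structures of the saddle point and of the minima on both sides as B3LYP-D3(BJ)/def2-SVP gave them, the barrier in electronic energy above the separated molecules in the gas phase is 18.9 kcal/mol at B3LYP-D3(BJ)/def2-SVP, 22.5 kcal/mol at B3LYP-D3(BJ)/def2-TZVP, 21.0 kcal/mol at M06-2X/6-31G(d), 17.4 kcal/mol at PBE0-D3(BJ)/def2-SVP and 24.1 kcal/mol at ωB97M-V/def2-TZVP. With the functional kept, set against B3LYP-D3(BJ)/def2-SVP, B3LYP-D3(BJ)/def2-TZVP//B3LYP-D3(BJ)/def2-SVP raises the barrier, counted from the separated molecules, by 3.6 kcal/mol; both barriers are in electronic energy in the gas phase. With another functional and another basis set, set against B3LYP-D3(BJ)/def2-SVP, M06-2X/6-31G(d)//B3LYP-D3(BJ)/def2-SVP raises the barrier, counted from the separated molecules, by 2.1 kcal/mol; both barriers are in electronic energy in the gas phase. With another functional on the same basis set, set against B3LYP-D3(BJ)/def2-SVP, PBE0-D3(BJ)/def2-SVP//B3LYP-D3(BJ)/def2-SVP lowers the barrier, counted from the separated molecules, by 1.5 kcal/mol; both barriers are in electronic energy in the gas phase.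

Where does the step lead? The calculation finds a reaction energy that comes to -21.5 kcal/mol in electronic energy between the minima at the two ends of the path at B3LYP-D3(BJ)/def2-SVP in the gas phase. The step closes with a reaction energy that comes to -25.0 kcal/mol in electronic energy between the minima at the two ends of the path at ωB97M-V/def2-TZVP//B3LYP-D3(BJ)/def2-SVP in the gas phase.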